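`C[C:7]([N+](=O)[O-])=[CH2:1].FC(F)(F)[C:9](=[O:10])[O:2][OH:8]`

C1-O8, C7-O8 and H8-O10 have to be made, and O8-H8 and O8-O2 have to be broken, in this reaction: `C[C:7]([N+](=O)[O-])=[CH2:1].FC(F)(F)[C:9](=[O:10])[O:2][OH:8]>>C[C@:7]1([N+](=O)[O-])[CH2:1][O:8]1.FC(F)(F)[C:9]([OH:10])=[O:2]`. The step drawn here, read from left to right, is an epoxidation of an alkene by a peracid (the Prilezhaev reaction).

Start with the alkene, the way I would read any substrate on a route. Its double bond runs between C1 and C7. C1 is a plain methylene end with two hydrogens on it. C7 has no hydrogen and carries a methyl group and a nitro group, and that nitro group is drawn with a formal plus on nitrogen and a formal minus on one oxygen.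

Now the oxidant. C9 carries a trifluoromethyl group, has a double bond to O10 and a single bond to O2. O2 is joined to O8, and O8 carries H8, which puts the chain in the order C9, O2, O8, H8.

O8 is the oxygen that changes partners. It gives up O2 as O8-O2 breaks, and it gives up H8 as O8-H8 breaks. In their place it takes both alkene carbons: C1-O8 forms and C7-O8 forms, while C1-C7 drops to a single bond. H8 does not leave the acid molecule: it lands on O10, the old carbonyl oxygen, as H8-O10 forms. C9-O10 drops to a single bond, and O2-C9 rises to a double bond.

New in `C[C@:7]1([N+](=O)[O-])[CH2:1][O:8]1` is a three-membered ring of C1, C7 and O8, and C7 now bears four different groups. The oxidant comes out as the plain acid `[O:2]=[C:9]([OH:10])C(F)(F)F`, with its hydrogen on O10.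

Counted from the separated molecules: electronic energies, gas phase, geometries from B3LYP-D3(BJ)/def2-SVP throughout. At B3LYP-D3(BJ)/def2-SVP this step's barrier is 12.6 kcal/mol, at B3LYP-D3(BJ)/def2-TZVP 14.3 kcal/mol: a move by +1.7 kcal/mol. Over 149 steps of the class, computed alike, that change has a median of +1.9 kcal/mol; its middle eight tenths run from +0.8 kcal/mol to +3.1 kcal/mol: this step lies inside that span. What to allow for on a next step of this class computed alike: 1.2 kcal/mol around the barrier at B3LYP-D3(BJ)/def2-SVP with the class's median added, as in eight of ten or more of these steps. For this step too the sum came within the allowance: 14.5 kcal/mol, 0.2 kcal/mol from its barrier at B3LYP-D3(BJ)/def2-TZVP.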